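`CCC(=O)[C:4]1=[CH:9][O:7][C:2]1(C)C>>CCC(=O)[C:4]([CH:9]=[O:7])=[C:2](C)C`

`COc1ccc([C:4]2=[CH:9][O:7][C:2]2(C)C)cc1>>COc1ccc([C:4]([CH:9]=[O:7])=[C:2](C)C)cc1`

The two reactions shown share their class: either one, taken from left to right as drawn, is a four-electron ring opening of a 2H-oxete.

The single change between the two structures lies at C4: the propanoyl member carries a propanoyl group there, and the 4-methoxyphenyl member carries a 4-methoxyphenyl group. On the left-hand side of each reaction stands a four-membered ring holding one oxygen atom and one carbon-carbon double bond, with two methyl groups on its saturated carbon. The ring atoms run C4, C9, O7, C2 and back to C4, the double bond lying between C4 and C9. On the right-hand side of each reaction stands an open chain: C9 is an aldehyde carbon bonded to C4, and C4 is doubly bonded to C2. The bonds that differ between the two sides are the same in both reactions. O7-C2 breaks, and the right-hand side has no bond between these two atoms. O7-C9 rises to a double bond, C4-C2 rises to a double bond, and C9-C4 drops to a single bond. The changed group sits on C4 on both sides, directly on an atom whose bonds change. In the propanoyl member, the carbonyl carbon of the group is the atom bonded to C4. In the 4-methoxyphenyl member, a carbon of the benzene ring is bonded to C4, and the methoxy group stands para to that carbon.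

For both members the reaction energy is taken between the reactant and the product, each at its lowest located minimum, right-hand side less left-hand side; lower means more negative or less positive, and a lower member is named only where the two differ by more than 1.0 kcal/mol; the reaction energies compared are electronic ones, from the single level B3LYP-D3(BJ)/def2-SVP; reactants and products keep their gas-phase structures, and the solvent model is applied to these in a single-point calculation.

In the gas phase, -16.0 kcal/mol is computed as the reaction energy of the propanoyl member, -19.6 kcal/mol as that of the 4-methoxyphenyl member; the difference comes to 3.6 kcal/mol, and the lower value belongs to the 4-methoxyphenyl member.

In a conductor-like polarizable continuum model of toluene the propanoyl member shows a reaction energy of -16.5 kcal/mol, the 4-methoxyphenyl member one of -19.6 kcal/mol, so that the 4-methoxyphenyl member lies 3.1 kcal/mol lower.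

The 4-methoxyphenyl member's reaction energy less the propanoyl member's equals the energy of an exchange on paper, in which the 4-methoxyphenyl member's reaction runs forwards and the propanoyl member's backwards.

The propanoyl member's reaction energy shifts by -0.5 kcal/mol between the gas phase and the conductor-like model of toluene; the 4-methoxyphenyl member's shifts by 0.0 kcal/mol; the difference was -3.6 kcal/mol and becomes -3.1 kcal/mol: a change of 0.5 kcal/mol.

In this class, where 368 pairs of 264 reactions are counted, a pair's difference changes by a median of 0.3 kcal/mol, against 0.5 kcal/mol for a reaction energy alone, both as sizes; in eight pairs out of ten the change is 0.6 kcal/mol or less; 303 pairs can be ranked in the gas phase, and in the conductor-like model of toluene the ranking is unchanged in 295, reversed in none and lost, as too close, in 8; this pair is part of that count.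

In the case of one more pair from this class, carry the difference in the gas phase over unchanged; eight times out of ten the difference in the conductor-like model of toluene lies within 0.6 kcal/mol of that; in 295 of the 303 ranked pairs the lower member stays the same; for a single reaction energy the median shift is 0.5 kcal/mol, above the difference's 0.3 kcal/mol yet under two times that; what is measured is the change of medium, not the error of the continuum model.

The rule, applied to this pair, misses by 0.5 kcal/mol, within the 0.6 kcal/mol allowed; in the gas phase as in the conductor-like model of toluene, the lower reaction energy belongs to the 4-methoxyphenyl member.

How often such an estimate holds was counted on some computed cases of the class; for further cases it may hold less often.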